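`COC(=O)[C@@:4]12C=[C:1](C(=O)N(C)C)[C@@H:6]([N:7]=[N:5]1)[N:8]=[N:2]2`

Let us begin with what is attached where. C4 is a bridgehead and carries the ester group. C6 is the other bridgehead and carries a single hydrogen. C1 stands next to C6 and carries the dimethylamide group, and it is double-bonded to the one ring carbon without a label, which is joined to C4. Three bridges link C4 and C6: N5 and N7 in one, N2 and N8 in another, and the two-carbon unit ending at C1 in the third.

We draw the step on the board: `COC(=O)[C@@:4]12C=[C:1](C(=O)N(C)C)[C@@H:6]([N:7]=[N:5]1)[N:8]=[N:2]2>>COC(=O)[c:4]1c[c:1](C(=O)N(C)C)[cH:6][n:7][n:5]1.[N:8]#[N:2]`

As drawn, from left to right, this step is a retro-Diels-Alder loss of dinitrogen from the bicyclic adduct of an azine and an alkyne.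

Two bonds break, C4-N2 and N8-C6. N2 and N8 leave as dinitrogen, and C4, C1, C6, N7, N5 and the unlabelled carbon stay behind in a ring of six atoms.

What would we look for from the drawing alone? The forecaster reasoned that the new triple bond and the aromatic ring should give the step a strong driving force. The forecaster expected an early transition state from that driving force. The forecaster expected C4-N2 to run ahead of N8-C6 because the ester group on C4 should stabilise developing charge or radical character there. It reasoned that the step would stay concerted with a single transition state and no intermediate. The forecaster thought nitrogen loss should be facile because the departing fragment would already be a stable closed-shell molecule and the leaving bonds would be weak.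

Now we turn to the calculation. For the bonds on the board, by bond order is meant the Wiberg bond order in the IAO basis. For the energies, barriers are counted from the minimum at the reactant end of the path; unless something else is named they are given in electronic energy, in the gas phase, at B3LYP-D3(BJ)/def2-SVP.

Where on the path does the transition state lie? The transition state lies at 14% of the stretch of the path in which the bonds change. Let us look at C4-N2 and N8-C6 there. At 14% of the stretch of the path in which the bonds change the electronic energy at B3LYP-D3(BJ)/def2-SVP in the gas phase is 1.1 kcal/mol above the minimum at the reactant end of the path, with C4-N2 at 1.73 Å (bond order 0.67), N8-C6 at 1.62 Å (0.77).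

How high is the climb? It comes out as a 2.0 kcal/mol barrier in electronic energy above the minimum at the reactant end of the path at ωB97M-V/def2-TZVP//B3LYP-D3(BJ)/def2-SVP in the gas phase, and beside it stands a 1.1 kcal/mol barrier in electronic energy above the minimum at the reactant end of the path at B3LYP-D3(BJ)/def2-SVP in the gas phase. The blind forecast of 17.0 kcal/mol for the barrier in electronic energy above the minimum at the reactant end of the path at B3LYP-D3(BJ)/def2-SVP in the gas phase was 15.9 kcal/mol too high.

The blind forecast that the transition state would be early holds: the two breaking bonds have made 22% of their change in bond order at the transition state, on average: by that measure (under 40% early, over 60% late) it is early; where it lies on the way, in per cent of the stretch, is another measure.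

Do the two bonds change together, or one after the other? The blind forecast that C4-N2 would change before N8-C6 along the path has the numbers leaning in its favour: they put C4-N2 ahead, though not by enough on every measure for a firm call.

Over the whole path, the forecast that the path would run in one stage holds: the path has a single stage.

We go on along the path and look at C4-N2 and N8-C6 again. At 76% of the stretch of the path in which the bonds change the electronic energy at B3LYP-D3(BJ)/def2-SVP in the gas phase is 31.8 kcal/mol below the minimum at the reactant end of the path, with C4-N2 at 2.29 Å (bond order 0.09), N8-C6 at 2.23 Å (0.11).

At 76% of that stretch the path is not yet at its end: the energy there lies 31.4 kcal/mol above the minimum at the product end of the path. For the whole step the calculation gives a -63.2 kcal/mol reaction energy in electronic energy between the minima at the two ends of the path at B3LYP-D3(BJ)/def2-SVP in the gas phase.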